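`n1(c(nc(c1C(N)=O)C1CC1)CC)Cc1cc2[c:9]([Cl:5])[c:6](-[c:4]3[cH:2]ccc[c:1]3[NH:3]S(=O)(C(F)(F)F)=O)[o:7]c2cc1`

Start with the neighbours of the bond you asked about, C4-C6, in this molecule: `n1(c(nc(c1C(N)=O)C1CC1)CC)Cc1cc2[c:9]([Cl:5])[c:6](-[c:4]3[cH:2]ccc[c:1]3[NH:3]S(=O)(C(F)(F)F)=O)[o:7]c2cc1`. Next to the axis, C9 bears a chlorine, O7 is bare, C1 bears a nitrogen substituent and C2 bears a hydrogen. C4 sits in a benzene ring, and the substituent on C1 is a trifluoromethanesulfonamide whose nitrogen holds H3. C6 sits in the furan ring of a benzofuran, bonded to O7 and C9. The benzene half of that benzofuran holds a methylene group leading to a ring nitrogen of an imidazole, and the imidazole carries an ethyl group, a cyclopropyl group and a primary carboxamide. All of that lies far from the bond in question and travels along with the benzofuran.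

No bond forms or breaks: this is a rotation around the bond between two aromatic rings, through the plane. Picture it by holding the benzofuran still and swinging the benzene ring about C4-C6. A neural network potential named OrbMol v2 produced both energies and geometries. Going through the plane brings C1 past O7 and C2 past C9.

The drawing leaves several things open. How far from a shared plane do the rings begin and end, and how near to it does the top come? Which contacts tighten on the way through? Does the framework around the turning bond give way? What does the passage cost, and do the two ends lie at the same energy?

Take the shape first. At the top the angle between the two ring planes comes to 5°; it is about 45° at the outset and about 45° at the finish. The torsion angle C1-C4-C6-C9 measures -175° at the top. Where C1 passes O7, H3···O7 closes to 2.00 Å at the top. At the top, where C2 meets C9, H2···Cl5 is down to 2.44 Å. Now look at the framework that holds the rings. The angle C4-C6-C9 is 132° at the outset, 135° at the top and 132° at the finish. C4-C6 runs from 1.46 Å through 1.47 Å at the top to 1.47 Å.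

Then come the energies, and first their origin. The potential was fitted to ωB97M-V/def2-TZVPD. Read the profile along the turn, from the first form to the last. The measure is gas-phase electronic energy, from the first minimum. The passage takes a climb of 3.9 kcal/mol to the saddle point. The path was followed from one initial conformer. Counted from the start, the final form is 2.2 kcal/mol higher. The final form then faces a return barrier of 1.7 kcal/mol. A second flat form, C1 beside C9, was left out.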